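The bonds to be made and broken in `C[C:2]1=[C:8](C2CCCC2)[CH2:7][S:9](=O)(=O)[CH2:5]1>>C[C:2]([C:8](C1CCCC1)=[CH2:7])=[CH2:5].O=[S:9]=O` are these: C7-S9 breaks, C5-S9 breaks, C7-C8 rises to a double bond, C2-C5 rises to a double bond, and C8-C2 drops to a single bond. Two bonds break, and no bond forms between atoms that were apart in the reactant. The reactant `C[C:2]1=[C:8](C2CCCC2)[CH2:7][S:9](=O)(=O)[CH2:5]1` is a five-membered ring of C2, C8, C7, S9 and C5, with its one carbon-carbon double bond between C2 and C8. C2 bears a methyl group and C8 a cyclopentyl group. C5 and C7 are methylene groups, each joined to S9, and S9 also carries two doubly bonded oxygens. C5 stands next to the methyl-bearing carbon and C7 next to the cyclopentyl-bearing carbon. The two carbon-sulfur bonds of the ring are inequivalent as drawn.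

Three electron pairs are rearranged: the two in the carbon-sulfur bonds and the one in the ring double bond. They end as the two double-bond pairs of the diene and a lone pair on sulfur. In the reactant, C5 has four single bonds: two to hydrogen, one to S9 and one to C2. In the diene, it has two bonds to hydrogen and a double bond to C2. C7 makes the same exchange with S9 and C8. C2 and C8 begin double-bonded to one another and end joined by a single bond, each with a double bond to its methylene neighbour. S9 passes from four bonded neighbours to two, its oxygens, and departs as sulfur dioxide `O=S=O`. The carbons C5, C2, C8 and C7 stay joined as a chain, and the ring opens into the diene `[CH2:5]=[C:2](C)[C:8](=[CH2:7])C1CCCC1`, with C5 and C7 as its methylene ends. The methyl group stays on C2 and the cyclopentyl group on C8. No hydrogen changes its atom. One molecule becomes two.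

No structure was relaxed in a solvent: each number there rests on single points at the gas-phase geometries and is set against the gas phase; energies are electronic, at B3LYP-D3(BJ)/def2-SVP, the barrier counted from the minimum at the reactant end of the path; 0.5 kcal/mol or less counts as about the same. The extrusion of S9 from the ring carries a barrier of 20.9 kcal/mol in the gas phase. In the conductor-like model acetonitrile raises the barrier by 1.6 kcal/mol and toluene raises it by 1.0 kcal/mol. In SMD acetonitrile raises the barrier by 1.9 kcal/mol and toluene raises it by 1.2 kcal/mol. The conductor-like model and SMD lie within 0.5 kcal/mol of each other in the barrier, for each solvent. The charges are IAO charges. The labelled atoms are the ring carbons C2, C5, C7 and C8 and the ring sulfur S9, and at them C7-S9 breaks, C5-S9 breaks, C7-C8 rises to a double bond, C2-C5 rises to a double bond, and C8-C2 drops to a single bond. At the transition state the labelled atoms bear 0.63 e less charge, signs aside, than at the reactant end of the path. Of every 100 steps computed alike whose labelled atoms bear over 0.10 e less charge, signs aside, at the transition state, acetonitrile in the conductor-like model lowers the barrier in 31, leaves it about the same in 38 and raises it in 31: this step is one of the 31 with the higher barrier; in SMD acetonitrile raises this step's barrier. On the same geometries the more reliable ωB97M-V/def2-TZVP gives this step a gas-phase barrier of 36.0 kcal/mol.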